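What happens, bond by bond, when this nitrone meets this alkyne?

Start with the groups on the reacting atoms in `CC(C)(C)[N+:2](=[CH2:6])[O-:1].CO[C:9]#[CH:8]>>CO[C:9]1=[CH:8][O:1][N:2](C(C)(C)C)[CH2:6]1`: a tert-butyl group stands on N2, and a methoxy group stands on C9.

The step drawn here, read from left to right, is a 1,3-dipolar cycloaddition of a nitrone to an alkyne.

Take the nitrone `[CH2:6]=[N+:2]([O-:1])C(C)(C)C` on its own. Its three reacting atoms run in a chain: O1, N2, C6. O1 carries a formal negative charge and is bonded to N2 alone. N2 carries a formal positive charge and has three neighbours: O1, C6 through a double bond, and the central carbon of the tert-butyl group, which bears three methyl groups. C6 is a methylene end with two hydrogens. The molecule is neutral overall.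

Now the alkyne `[CH:8]#[C:9]OC`. Its two reacting atoms are joined by the triple bond C9-C8. C9 bears the methoxy group through that group's oxygen, and C8 bears one hydrogen, which makes it the terminal carbon. This molecule has no formal charges at all.

Now pair up the ends. The methylene end C6 bonds to C9, the carbon with the methoxy group, and the new bond C6-C9 forms. O1 bonds to the terminal carbon C8, and the new bond O1-C8 forms. Two bonds form, and none breaks as drawn. The double bond C6-N2 drops to a single bond, and the triple bond C9-C8 drops to a double bond. The bond N2-O1 is drawn single on both sides.

What is new in the product `CO[C:9]1=[CH:8][O:1][N:2](C(C)(C)C)[CH2:6]1` is a five-membered ring: N2 bears its tert-butyl group and no formal charge, O1 has no formal charge either, C6 is a ring methylene, and the ring double bond carries the methoxy group on C9 and the hydrogen on C8.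

B3LYP-D3(BJ)/def2-SVP for energies, geometries and harmonic frequencies alike, ideal gases at 298.15 K and 1 atm each; in this class two molecules meet at the saddle point, and barriers count from the separated molecules. From electronic to Gibbs free energy a barrier adds three changes: zero-point energy, thermal enthalpy, and entropy times minus the temperature. The barrier goes from 8.7 kcal/mol in electronic energy to 21.9 kcal/mol in free energy: by +13.2 kcal/mol. The entropy term alone comes to +12.7 kcal/mol: at the saddle point two molecules move as one unit, and free motion has turned into vibration. In the 201 reactions counted for this class the median correction is +13.1 kcal/mol, four in five from +12.0 kcal/mol to +14.2 kcal/mol; here it lies inside that range. What to try on a further reaction of the class: add 13.1 kcal/mol, allow a margin of 1.1 kcal/mol; at least four cases in five stayed inside that. 8.7 kcal/mol plus 13.1 kcal/mol makes 21.8 kcal/mol; computed: 21.9 kcal/mol; the gap, 0.1 kcal/mol, lies inside the margin.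

How often such an estimate holds was counted on some computed cases of the class; for further cases it may hold less often.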